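`O=C(C(F)(F)F)[C:8]([CH:3]=[C:2]=[O:10])=[O:7].[CH2:9]=[O:1]>>O=C(C(F)(F)F)[C:8]1=[CH:3][C:2](=[O:10])[O:1][CH2:9][O:7]1`

`FC(F)(F)[C:8]([CH:3]=[C:2]=[O:10])=[O:7].[CH2:9]=[O:1]>>FC(F)(F)[C:8]1=[CH:3][C:2](=[O:10])[O:1][CH2:9][O:7]1`

Taken from left to right as drawn, the one reaction is a [4+2] cycloaddition of an alpha-oxoketene with a carbonyl compound to a 1,3-dioxin-4-one and so is the other.

Both the trifluoroacetyl member and the trifluoromethyl member have formaldehyde, with carbon C9 and oxygen O1, on the left-hand side, beside an alpha-oxoketene in which the ketene chain C3, C2, O10 is attached to the carbonyl carbon C8, itself double-bonded to O7. The right-hand side of each is one molecule, a six-membered ring built from O7, C8, C3, C2, O1 and C9, with O10 as a carbonyl oxygen on C2. Two bonds are new there: O7-C9 forms, and C2-O1 forms. Three double bonds of the left-hand side are gone: O7-C8, C3-C2 and C9-O1 each drops to a single bond, while C8-C3 rises to a double bond. The two members differ in one group, the one on C8: a trifluoroacetyl group, bonded through its carbonyl carbon, in the trifluoroacetyl member, and a trifluoromethyl group, bonded through its carbon, in the trifluoromethyl member. That group sits on an atom whose bonds change: on the left-hand side C8 carries it next to O7 and C3, and on the right-hand side C8 is the ring carbon between O7 and C3, with the group outside the ring.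

Gas phase and electronic energy are common to the four reaction energies; either member's reaction energy is a difference between the separate, relaxed molecules of the two sides: right-hand side less left-hand side; the four numbers rest on the structures optimised at B3LYP-D3(BJ)/def2-SVP; reaction energies are ranked with their signs, the more negative being the lower, and not ranked at 1.0 kcal/mol or less apart. At M06-2X/def2-TZVP, -35.1 kcal/mol is computed as the reaction energy of the trifluoroacetyl member, -36.8 kcal/mol as that of the trifluoromethyl member; the two differ by 1.7 kcal/mol, with the trifluoromethyl member the lower. At ωB97M-V/def2-TZVP the trifluoroacetyl member shows a reaction energy of -32.6 kcal/mol, the trifluoromethyl member one of -34.1 kcal/mol, so that the trifluoromethyl member lies 1.5 kcal/mol lower. The difference, the trifluoromethyl member's reaction energy less the trifluoroacetyl member's, is itself a reaction energy: that of a formal exchange, the trifluoromethyl member's reaction run forwards and the trifluoroacetyl member's run backwards. The shifts from M06-2X/def2-TZVP to ωB97M-V/def2-TZVP are +2.5 kcal/mol (the trifluoroacetyl member) and +2.7 kcal/mol (the trifluoromethyl member); the difference was -1.7 kcal/mol and becomes -1.5 kcal/mol: a change of 0.2 kcal/mol. For 824 pairs from 468 reactions of the class, the median sizes are 1.9 kcal/mol for the shift of a reaction energy and 0.3 kcal/mol for the change of a difference; in eight pairs out of ten the change stays at 0.5 kcal/mol or less; of 567 pairs with a lower member at M06-2X/def2-TZVP, that member is still the lower at ωB97M-V/def2-TZVP in 527, the other one in none, and the call is too close in 40; this pair is part of that count. Given a further pair from this class, take the difference as it stands at M06-2X/def2-TZVP and use that value at ωB97M-V/def2-TZVP: eight pairs out of ten stay within 0.5 kcal/mol; the lower member stays the lower in 527 of 567 pairs that can be ranked; one reaction energy alone shifts by 1.9 kcal/mol in the median, at least double the 0.3 kcal/mol of a difference; what is measured is the change of level, not the error of either level. For this pair the rule is off by 0.2 kcal/mol, a miss within the 0.5 kcal/mol that covers eight pairs in ten; the ranking is the same both times: the trifluoromethyl member lies lower at M06-2X/def2-TZVP and at ωB97M-V/def2-TZVP.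

How often such an estimate holds was counted on some computed cases of the class; for further cases it may hold less often.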